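The forecaster had before it only the two drawn structures, the list of changing bonds, and the level and medium of the calculation; no energy, length or bond order was available to it. The reactant is `C=[CH:3][O:8]/[C:5](N)=[CH:9]/N` and the product is `C=[CH:3][CH:9](N)[C:5](N)=[O:8]`. As drawn, a vinyl group hangs on O8 through C3 in the reactant, and on C9 through the same C3 in the product. C3-O8 breaks and C9-C3 forms. C9-C5 drops to a single bond, and C5-O8 rises to a double bond. The four reacting atoms C3, O8, C5 and C9 form a ring of four at the transition state. Each of C5 and C9 bears an amino group in both structures.

From this the forecaster reasoned that a vinyl group shifting over a three-atom frame has no six-electron cyclic arrangement open to it. It reasoned that a tight four-centre arrangement would be needed, and that such an arrangement should be intrinsically costly. The forecaster thought that the substituents would soften this cost. In the forecaster's view C9 would be strongly nucleophilic and ready to reach toward C3. It reasoned that O8 could take up the electron density released from the lengthening carbon-oxygen bond, since it would become the carbonyl oxygen of an amide. The forecaster concluded that this push and pull should bring the barrier down against an unassisted shift, and that the barrier would remain large without being prohibitive. For the geometry, the forecaster expected a stretched breaking bond and a forming bond still long, with both partial bonds of like extent. The forecaster argued that the product would lie below the reactant, but that the constrained geometry should keep the transition state near the middle.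

The geometry of the saddle point comes before its height. The calculation gives C3-O8 at 1.67 Å and C9-C3 at 2.04 Å at the transition state. For the electronic description, bond orders are Wiberg bond orders in the IAO basis and charges are IAO charges, at B3LYP-D3(BJ)/def2-SVP on the data set's geometries. On the two bonds that form and break, the calculation gives a bond order of 0.62 for C3-O8 at the transition state and a bond order of 0.41 for C9-C3. The two bonds of the frame show a bond order of 1.19 for C9-C5 and a bond order of 1.24 for C5-O8. On how far each has changed: C3-O8 has made 41% of its change in bond order, and C9-C3 has made 40% of its change in bond order. The charges found are 0.06 e on C3, -0.20 e on C9 and -0.40 e on O8.

The energies need a convention: unless something else is named, an energy here is an electronic energy at B3LYP-D3/TZVP in the gas phase, and a barrier is counted from the reactant as the data set optimised it on its own. The RGD1 data set reports no path followed from this saddle point at a DFT level; it assigned the saddle point to this reaction with a trained classifier; the energies, at B3LYP-D3/TZVP, are the set's own, and the bond orders and charges are ours, at B3LYP-D3(BJ)/def2-SVP on the set's geometries. The data set lists this step in the opposite direction: the side told here as the reactant is the one that it lists as the product, and the barrier told here is counted from the data set's own energies of the saddle point and of that side. For the shift of the vinyl group the calculation gives a barrier of 53.7 kcal/mol in electronic energy at B3LYP-D3/TZVP in the gas phase (above the reactant as the data set optimised it on its own). Between the two sides it gives a reaction energy of -32.9 kcal/mol in electronic energy at B3LYP-D3/TZVP in the gas phase (between the molecules of the two sides, each as the data set optimised it on its own). For the back reaction it gives a reverse barrier in electronic energy at B3LYP-D3/TZVP in the gas phase (above the product as the data set optimised it on its own) that comes to 86.6 kcal/mol.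

The verdicts can be taken item by item. On the height of the saddle point: the blind forecast of 42.0 kcal/mol for the barrier in electronic energy at B3LYP-D3/TZVP in the gas phase (above the reactant as the data set optimised it on its own) came out 11.7 kcal/mol too low. On the breaking bond: the blind forecast of 1.98 Å for C3-O8 at the transition state came out 0.31 Å too long. On the forming bond: the forecast of 2.22 Å for C9-C3 came out 0.18 Å too long. On the position of the saddle point: the blind forecast that the transition state would be central holds: this is a central transition state.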